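A: Begin at the reactant end, with every bond still as drawn. The molecule is `N#C[c:1]1[c:6]([O:12][CH2:11][CH:7]=[CH2:3])[cH:5]c[cH:2][cH:9]1`. An allyl chain hangs from O12, and O12 sits on ring carbon C6. Next to C6 in the ring stands C1, the carbon that carries the cyano group.

B: And the chain itself?

A: O12 is joined to the methylene C11, then comes C7, then the terminal methylene C3, with the double bond drawn between C7 and C3. The product is `N#C[C@@:1]1([CH2:3][CH:7]=[CH2:11])[C:6](=[O:12])[CH:5]=C[CH:2]=[CH:9]1`.

B: So which bonds have to go and which have to come?

A: O12-C11 breaks. C1-C3 forms. Around them the drawn bonds shift: C6-O12 rises to a double bond, C11-C7 rises to a double bond, and C7-C3 drops to a single bond. C1 ends with four substituents, the cyano group and the allyl group among them, and the ring is drawn with a carbonyl group and two double bonds.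

B: Six atoms carry that shift: C1, C6, O12, C11, C7 and C3. What shape do they take at the saddle point?

A: They form a six-membered ring in a chair. Some of the changing ring bonds lie outside it.

B: Then my questions. Where along the path is the transition state? Do the breaking bond and the forming bond change together or one after the other? How high is the climb?

A: Two conventions for what comes next: energies are given in electronic energy at B3LYP-D3(BJ)/def2-SVP in the gas phase, unless something else is named, and a barrier is counted from the minimum at the reactant end of the path. Also, charges are IAO charges and bond orders are Wiberg bond orders in the IAO basis.

B: Look at the ether bond and at the gap between C1 and C3 near the start of the stretch. Where do the atoms stand there?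

A: In the calculation, at 3% of the stretch of the path in which the bonds change the electronic energy at B3LYP-D3(BJ)/def2-SVP in the gas phase is 12.2 kcal/mol above the minimum at the reactant end of the path, with C1-C3 at 2.67 Å (bond order 0.03), O12-C11 at 1.57 Å (0.82).

B: Next I want the same two distances and bond orders at the top of the profile.

A: The computed path has it that at 57% of that stretch the energy is 33.3 kcal/mol, with C1-C3 at 2.24 Å (bond order 0.35), O12-C11 at 2.27 Å (0.21).

B: That is the saddle point?

A: Yes, the transition state comes at 57% of the stretch of the path in which the bonds change.

B: And the sequence of the two bonds over the whole stretch?

A: On that question, along the path O12-C11 changes before C1-C3.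

B: Now the height, stated as a barrier.

A: The optimised structures yield a 33.3 kcal/mol barrier in electronic energy above the minimum at the reactant end of the path at B3LYP-D3(BJ)/def2-SVP in the gas phase.

B: Is there a second energy on the same geometries?

A: There is, and it comes out as a 39.2 kcal/mol barrier in electronic energy above the minimum at the reactant end of the path at ωB97M-V/def2-TZVP//B3LYP-D3(BJ)/def2-SVP in the gas phase.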